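How high is the barrier in `CC(C)C[C:5](=[O:9])[SiH:8](C)C>>CC(C)C[C:5][O:9][SiH:8](C)C`, and what does its transition state look like?

Seeing these two structures, the forecaster pictured Si8 sliding across the carbon-oxygen bond with no outside reagent involved. Let us walk through the drawing atom by atom. On the left, C5 carries the isobutyl group, a double bond to O9 and a single bond to Si8, and Si8 also bears two methyl groups and a hydrogen. On the right, C5 has two bonds, one to the isobutyl group and one to O9, while Si8 is bonded to O9 and keeps its methyl groups and its hydrogen. So Si8-O9 forms, Si8-C5 breaks, and C5-O9 drops to a single bond. As drawn, from left to right, this step is a 1,2-shift of silicon from carbon to oxygen in an acylsilane.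

Now follow the reasoning that came from the drawing alone. The forecaster pictured Si8 partly bonded to both C5 and O9 on the way across. The forecaster reasoned that the strong attraction of silicon to oxygen would make the new bond much stronger than the bond that breaks. That gain should repay part of the lost carbon-oxygen double bond. The forecaster judged the divalent carbon at C5 to be costly, and it expected the product to lie above the reactant in free energy. The forecaster thought the lone pair on oxygen available for silicon, and it judged the shift itself not intrinsically hard. The forecaster concluded that an uphill step should have a transition state resembling the product, and that it would stand late on the path. The forecaster expected Si8-C5 to be stretched well beyond its normal length and Si8-O9 to be already fairly short. It guessed a figure for each of these distances and one for the barrier.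

Now we can open the calculation. It locates a saddle point with a single imaginary frequency of 173i cm-1. The path has a single stage.

Next comes the height of the climb, your first question. The setting, unless another is named: free energy (harmonic, 1 M), ωB97M-V/def2-TZVP//B3LYP-D3(BJ)/def2-SVP, the gas phase, with a barrier measured from the reactant at its lowest located minimum. One set of structures, the saddle point and the minima on both sides as optimised at B3LYP-D3(BJ)/def2-SVP, gives a barrier in free energy (harmonic, 1 M) above the reactant at its lowest located minimum in the gas phase of 36.0 kcal/mol at B3LYP-D3(BJ)/def2-SVP, 31.3 kcal/mol at M06-2X/6-31G(d), 35.4 kcal/mol at PBE0-D3(BJ)/def2-SVP, 32.3 kcal/mol at ωB97X-D/def2-TZVP and 28.9 kcal/mol at ωB97M-V/def2-TZVP. The blind forecast of 28.0 kcal/mol for the barrier in free energy (harmonic, 1 M) above the reactant at its lowest located minimum at ωB97M-V/def2-TZVP//B3LYP-D3(BJ)/def2-SVP in the gas phase turned out 0.9 kcal/mol too low, which counts as a hit. The whole step carries a reaction energy of 23.8 kcal/mol between the reactant and the product, each at its lowest located minimum, in free energy (harmonic, 1 M) at ωB97M-V/def2-TZVP//B3LYP-D3(BJ)/def2-SVP in the gas phase.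

Your second question concerns the structure at the top of that climb, so take the two bonds one at a time. Along the breaking bond the calculation has an Si8-C5 distance of 1.95 Å at the reactant end of the path, and next comes an Si8-C5 distance of 2.06 Å at the transition state. The forecast of 2.30 Å for Si8-C5 turned out 0.24 Å too long. On the forming bond, the optimised structure has an Si8-O9 distance of 1.85 Å. The forecast of 1.95 Å for Si8-O9 turned out 0.10 Å too long, which counts as a hit. The path ends at an Si8-O9 distance of 1.74 Å at the product end of the path.

Lengths are one view of the structure, and the electrons give another. By bond order is meant the Wiberg bond order in the IAO basis, by charge the IAO charge, at B3LYP-D3(BJ)/def2-SVP. For silicon the path gives 0.87 e on Si8 at the reactant end of the path, then 1.10 e on Si8 at the transition state. For the carbon there is 0.14 e on C5 at the reactant end of the path, then 0.06 e on C5 at the transition state. For the oxygen there is -0.39 e on O9 at the reactant end of the path, then -0.46 e on O9 at the transition state.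

The motion across the saddle point can be split up as well: Si8-O9 makes up 35% of the stretching of the two forming and breaking bonds in the imaginary mode, and Si8-C5 makes up 65% of the stretching of the two forming and breaking bonds in the imaginary mode.

Last, look at the bonds themselves. The structure at the top has Si8-O9 with a bond order of 0.43 at the transition state and Si8-C5 with a bond order of 0.47, along with C5-O9 with a bond order of 1.59. Si8-O9 has made 62% of its change in bond order, and Si8-C5 has made 47% of its change in bond order. On average the two forming and breaking bonds stand at 55% of their change in bond order. The pair also shows a synchronicity of 0.86 at the transition state. The blind forecast that the transition state would be late does not hold: the saddle point is central.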